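`N#C[C:4]#[N+:1][O-:5].C[C:6](C)=[CH:2]C#N`

Trust nothing here until a number stands behind it. Begin with the ring of five atoms in which the bonds change: C4, N1 and O5 from one partner, C2 and C6 from the other. The first partner is `N#C[C:4]#[N+:1][O-:5]`, a chain in which C4 carries a cyano group and is drawn with a triple bond to N1, while N1 bears a formal positive charge and O5 a formal negative one. The second partner is `C[C:6](C)=[CH:2]C#N`, an alkene in which C6 holds two methyl groups and C2 holds a hydrogen and a cyano group.

What must happen to reach `C[C:6]1(C)[O:5][N:1]=[C:4](C#N)[C@@H:2]1C#N`? C4-C2 forms. O5-C6 forms. C4-N1 drops to a double bond, and C2-C6 drops to a single bond. The product as drawn is a ring of five members, with oxygen next to nitrogen, the two methyl groups on the carbon beside oxygen, and the two cyano groups on neighbouring carbons.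

That much the drawings tell. What they leave open is the following. Does the path pass through any resting place between the partners and the ring? Where on the path does the top of the barrier lie? How long are the two forming bonds near the top, and how high is the energy there? And how do the two forming bonds stand when the ring is all but closed?

Take the shape of the path to begin with: the path runs in one stage.

Before any bond is weighed, the yardstick has to be named: the bond orders are of Wiberg's kind, in the IAO basis. Before any energy is quoted, its convention has to be named too: what follows is electronic energy at B3LYP-D3(BJ)/def2-SVP in the gas phase wherever nothing else is named, with each barrier counted from the complex of the two partners.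

Now walk from the reactant end. The thing to look at is the pair of gaps that must close, carbon to carbon on one side of the ring and oxygen to carbon on the other. In the calculation, 26% into the stretch of the path in which the bonds change, the electronic energy at B3LYP-D3(BJ)/def2-SVP in the gas phase stands at 17.3 kcal/mol above the complex of the two partners; C4-C2 is 2.28 Å long (bond order 0.23), O5-C6 is 2.34 Å long (0.18).

Is that point already the summit, or does the summit lie further on? On this the computed path is plain: the transition state comes at 30% of the stretch of the path in which the bonds change. As for how to class that position, judged by how far the bond changes have come, the transition state is early.

How high is the summit itself? The path's own level yields a barrier in electronic energy above the complex of the two partners at B3LYP-D3(BJ)/def2-SVP in the gas phase that comes to 17.5 kcal/mol. A sceptic asks for a second opinion on the same geometry, and the second level returns a barrier in electronic energy above the complex of the two partners at ωB97M-V/def2-TZVP//B3LYP-D3(BJ)/def2-SVP in the gas phase that comes to 19.2 kcal/mol.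

Beyond the summit, the question is when each forming bond reaches the middle of its change. For the carbon-carbon bond, C4-C2 reaches half of its change at 44% of the stretch of the path in which the bonds change. For the oxygen-carbon bond, O5-C6 reaches half of its change at 54% of that stretch.

What remains is the product end of the stretch. Look again at the same two contacts, now as ring bonds, and at where the energy stands against the complex. There, 97% into the stretch of the path in which the bonds change, the electronic energy at B3LYP-D3(BJ)/def2-SVP in the gas phase stands at 23.0 kcal/mol below the complex of the two partners; C4-C2 is 1.57 Å long (bond order 0.93), O5-C6 is 1.65 Å long (0.78).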